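`O=[N+]([O-])/[CH:8]=[CH:9]/[CH:6]=[CH:3]\[CH:5]=[C:7]=O`

A nitro group sits on C8 at one end of the open chain in `O=[N+]([O-])/[CH:8]=[CH:9]/[CH:6]=[CH:3]\[CH:5]=[C:7]=O>>O=[N+]([O-])[C@H:8]1[C:7](=O)[CH:5]=[CH:3][CH:6]=[CH:9]1`, and a ketene unit forms the other end, with C7 double-bonded to both C5 and oxygen.

As drawn, from left to right, this step is a six-electron ring closure of a dienylketene to a cyclohexa-2,4-dienone.

Read along the chain from the nitro end, the carbons run C8, C9, C6, C3, C5, C7. The reactant has three carbon-carbon double bonds as drawn: C9-C8, C3-C6 and C7-C5. Single bonds C6-C9 and C5-C3 link them. C8, C9, C6, C3 and C5 each bear one hydrogen, and C7 bears none. The nitro group is drawn with a positive nitrogen and a negative oxygen, and the molecule as a whole is neutral. Across C9-C8, the nitro group and C6 are drawn trans. Across C3-C6, C9 and C5 are drawn cis.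

One new bond forms, C7-C8, joining the two ends of the chain. No bond breaks. C9-C8, C3-C6 and C7-C5 each drop to a single bond, while C6-C9 and C5-C3 each rise to a double bond. The nitro group stays on C8, and C7 keeps its double bond to oxygen.

What is new in the product is a six-membered all-carbon ring, closed by C7-C8. C7 is now a ring ketone carbon. C8, right beside it, is a stereocentre bearing one hydrogen and the nitro group, and it is drawn as a single configuration. The ring's two carbon-carbon double bonds are C5-C3 and C6-C9.

Counted from the minimum at the reactant end of the path; in this class one molecule passes through the saddle point; all at B3LYP-D3(BJ)/def2-SVP, geometries and harmonic frequencies too, as an ideal gas at 298.15 K and 1 atm. From electronic to Gibbs free energy a barrier adds three changes: zero-point energy, thermal enthalpy, and entropy times minus the temperature. This reaction's barrier: 6.9 kcal/mol in electronic energy, 8.2 kcal/mol in free energy; the correction is +1.3 kcal/mol. One molecule keeps its translation and nearly all its rotation: the entropy term alone comes to +2.3 kcal/mol. 53 reactions of the class are counted: their median correction is +1.0 kcal/mol, and four of five run from +0.6 kcal/mol to +1.2 kcal/mol; here it lies over that range. Among these reactions a correction of +1.0 kcal/mol brought the electronic barrier to the one in free energy, within a margin of 0.4 kcal/mol, in at least four cases in five. 6.9 kcal/mol plus 1.0 kcal/mol makes 7.9 kcal/mol; computed: 8.2 kcal/mol; the gap, 0.3 kcal/mol, lies inside the margin; the margin is the longer of that range's two sides from the median, so a reaction beyond the end nearer the median can still lie inside it.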